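Which bonds change in the step `CCC[C:7]1=[C:8](Cl)[C@@H:2]2CC[C@H:4]1[C:6]2=[O:3]>>CCC[C:7]1=[CH:4]CC[CH:2]=[C:8]1Cl.[C-:6]#[O+:3]`, and what barrier does the calculation give for it?

As drawn, from left to right, this step is a cheletropic loss of carbon monoxide from a cyclic ketone to a diene.

The reactant is a bicyclic ketone in which the carbonyl carbon C6 forms a one-carbon bridge between the bridgehead carbons C2 and C4. Each bridgehead carries one hydrogen and one carbon of a two-carbon methylene bridge. C2 is bonded to C8, which bears the chlorine, and C4 is bonded to C7, which bears the propyl group. C7 and C8 share the double bond of the remaining bridge. C2-C6 and C4-C6 break. C6 leaves with O3 as carbon monoxide, drawn with a triple bond, a formal minus charge on C6 and a formal plus charge on O3. In the six-membered ring of the product, C2-C8 rises to a double bond, C7-C4 rises to a double bond, and C8-C7 drops to a single bond.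

All barriers rest on electronic energies from B3LYP-D3(BJ)/def2-SVP; the zero of every barrier is the reactant at its lowest located minimum; a solvent model enters by single points alone, on the geometries optimised in the gas phase.

The barrier of this step is 37.2 kcal/mol in a conductor-like polarizable continuum model of acetonitrile, 38.2 kcal/mol in the SMD (solvation model based on density) continuum model of acetonitrile: the change of model shifts the barrier by +1.0 kcal/mol.

Across the 453 steps counted in this class, the median shift of the barrier is +1.3 kcal/mol; eight of ten lie between +1.0 kcal/mol and +2.1 kcal/mol; this step is one of the counted; it lies at the lower edge of that span.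

When a further step of the class is taken up, add 1.3 kcal/mol to its barrier in the conductor-like model of acetonitrile to estimate the one in the SMD model of acetonitrile, plus or minus 0.8 kcal/mol, the farthest that the span runs from its median; such a margin leaves each model's own error aside; more than half of the median shift is margin here (0.8 kcal/mol of 1.3 kcal/mol): the direction carries to a further step, the size much less so.

On the present step 37.2 kcal/mol plus 1.3 kcal/mol comes out at 38.5 kcal/mol, and the calculation in the SMD model of acetonitrile has 38.2 kcal/mol; the two lie 0.3 kcal/mol apart, inside the margin; with nothing added the gap would be 1.0 kcal/mol.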